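Look at the groups in this reaction, `C=C(C[CH:2]=[O:5])[CH:8]([NH2:1])[CH2:7]O>>[H]/[N:1]=[CH:8]/C(=C)C[CH:2]([OH:5])[CH2:7]O`: on the left, the aldehyde carbon C2 and its oxygen O5 stand at one end of the chain, the amino nitrogen N1 sits on C8, and next to C8 stands C7, a methylene carbon that bears a hydroxyl group. A class here gathers steps in which the same bonds change; in this step a carbon-carbon bond forms, a hydrogen-oxygen bond forms, a carbon-carbon bond breaks, a hydrogen-nitrogen bond breaks, a carbon-nitrogen single bond becomes a double bond and a carbon-oxygen double bond becomes a single bond; its fellow members are steps that start from one molecule, from a public data set, recomputed here. The class takes in which changing bonds share an atom and leaves out all else in a structure; in size the members go up to 10 non-hydrogen atoms.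

Now you can take the reactant apart. What is it? It is one open chain built around an alkene carbon that carries a methylene end through its double bond. One arm of that carbon is a methylene link out to C2; the other is C8 itself, which bears N1, C7 and one hydrogen. Which bonds change around the skeleton? C7-C8 breaks and C2-C7 forms, and C7 keeps its hydroxyl group. And the hydrogen H1? N1-H1 breaks and O5-H1 forms. C8-N1 rises to a double bond, and C2-O5 drops to a single bond. At the saddle point the reacting atoms C2, O5, H1, N1, C8 and C7 form a ring of six atoms. What is new in the product, `[H]/[N:1]=[CH:8]/C(=C)C[CH:2]([OH:5])[CH2:7]O`? C8 is now an imine carbon, with N1 bearing one hydrogen, and C2 is now an alcohol carbon, bearing C7 and a hydroxyl group made of O5 and the former H1.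

Measured from the minimum at the reactant end of the path, the two barriers share one level, B3LYP-D3(BJ)/def2-SVP in the gas phase, which also gave geometries and harmonic frequencies; in this class one molecule passes through the saddle point. A barrier with zero-point energy is the electronic barrier plus the change in the energy that vibrations retain at absolute zero. This step's barrier: 54.5 kcal/mol in electronic energy, 52.6 kcal/mol with zero-point energy; the correction is -1.9 kcal/mol. Counted over 53 of the class's steps, the correction has a median of -3.3 kcal/mol; the middle four fifths reach from -4.6 kcal/mol to -1.9 kcal/mol; the step told here lies at the upper end of that range. Taking 3.3 kcal/mol off the electronic barrier of each of these steps gave the one with zero-point energy to within 1.4 kcal/mol in at least four cases in five: the margin to keep. For this step the median correction gives 51.2 kcal/mol, the computed barrier 52.6 kcal/mol: a gap of 1.4 kcal/mol, inside the margin. This step's electronic barrier is better taken from ωB97M-V/def2-TZVP, which on the same geometries gives 65.8 kcal/mol.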